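The ring `[cH:11]1[cH:5][cH:8][n:3][n:6][cH:7]1` has two nitrogens side by side, N3 and N6. Ring carbon C8 sits next to N3 and ring carbon C7 next to N6; beyond them stand C5 on C8 and C11 on C7, and C5 and C11 are bonded to each other. The alkene `[CH2:4]=[CH:9]OC(C)=O` carries an ester oxygen on C9, and C4 is its methylene end. The step as drawn is `[cH:11]1[cH:5][cH:8][n:3][n:6][cH:7]1.CC(=O)O[CH:9]=[CH2:4]>>CC(=O)O[C@H:9]1[C@@H:7]2[CH:11]=[CH:5][C@@H:8]([N:3]=[N:6]2)[CH2:4]1`.

The step drawn here, read from left to right, is a Diels-Alder reaction of an azine with an alkene.

Two bonds form, C8-C4 and C7-C9. C4-C9 drops to a single bond and N3-N6 rises to a double bond. In the drawn adduct, N3 and N6 form one bridge between C7 and C8, and C4 and C9 form another.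

From the structures, the forecaster expected a barrier above that of a simple open-chain diene. The forecaster reasoned that the ring had to give up its stabilization, and that the two nitrogens made the ring electron-poor. The forecaster pictured C4 as the carbon with the enol-type electron density and C8 as an electrophilic site. C8-C4 should therefore change before C7-C9 since the oxygen on C9 could hold partial positive charge. The forecaster expected one concerted event with no separated zwitterion since nothing around the molecules would support one. Since the step should not be strongly downhill, the transition state should sit at intermediate progress.

The calculation now takes over. Unless something else is named, an energy here is an electronic energy at B3LYP-D3(BJ)/def2-SVP in the gas phase and a barrier is counted from the complex of the two partners. The charges are IAO charges and the bond orders are of Wiberg's kind, in the IAO basis.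

The atoms to watch are C4, C8, C7 and C9. 51% of the way along the stretch of the path in which the bonds change, the electronic energy at B3LYP-D3(BJ)/def2-SVP in the gas phase lies 31.7 kcal/mol above the complex of the two partners; C8-C4 measures 2.04 Å (bond order 0.47), C7-C9 measures 2.21 Å (0.36).

Where does the transition state lie? The transition state lies at 52% of the stretch of the path in which the bonds change. The blind forecast that the transition state would be central holds: early or late is judged here by the bond orders: on average the two forming bonds have come 46% of their way at the transition state (early under 40%, late over 60%), which makes it central; the place on the way, in per cent of the stretch, is a second measure. As for the shape of the path, the blind forecast that the path would run in one stage holds: the path has a single stage.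

Now the timing of the two new bonds. C8-C4 reaches half of its change at 52% of the stretch of the path in which the bonds change, and C7-C9 reaches half of its change at 60% of that stretch. The blind forecast that C8-C4 would change before C7-C9 along the path has the numbers leaning its way: they put C8-C4 ahead, though not by enough on every measure for a firm call.

On the height of the climb, the calculation reaches a barrier that comes to 32.9 kcal/mol above the complex of the two partners, in electronic energy at ωB97M-V/def2-TZVP//B3LYP-D3(BJ)/def2-SVP in the gas phase. The path itself has a barrier that comes to 31.7 kcal/mol above the complex of the two partners, in electronic energy at B3LYP-D3(BJ)/def2-SVP in the gas phase. The blind forecast of 28.0 kcal/mol for the barrier in electronic energy above the complex of the two partners at B3LYP-D3(BJ)/def2-SVP in the gas phase proved 3.7 kcal/mol too low.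

Take the atoms C8, C4, C7 and C9 again, now on the other side of the barrier. 100% of the way along the stretch of the path in which the bonds change, the electronic energy at B3LYP-D3(BJ)/def2-SVP in the gas phase lies 5.0 kcal/mol above the complex of the two partners; C8-C4 measures 1.60 Å (bond order 0.93), C7-C9 measures 1.71 Å (0.87).

The path goes on beyond the point at 100% of that stretch: the energy there is still 5.7 kcal/mol above the minimum at the product end of the path. The step comes with a reaction energy that comes to -0.7 kcal/mol between the minima at the two ends of the path, in electronic energy at B3LYP-D3(BJ)/def2-SVP in the gas phase. B3LYP-D3(BJ)/def2-SVP puts this step's reaction energy too high: on the same geometries ωB97M-V/def2-TZVP gives -7.3 kcal/mol.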